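The azide `CC(C)(C)[N:5]=[N+:3]=[N-:1]` carries a tert-butyl group on N5, the nitrogen at one end of its chain of three. The central N3 bears the formal positive charge and the terminal N1 the formal negative charge. The alkyne `[CH:7]#[C:4]C(F)(F)F` has a trifluoromethyl group on C4, while C7 holds only a hydrogen. With labels on the reacting atoms the step is written `CC(C)(C)[N:5]=[N+:3]=[N-:1].FC(F)(F)[C:4]#[CH:7]>>CC(C)(C)[n:5]1[n:3][n:1][cH:7][c:4]1C(F)(F)F`.

The product `CC(C)(C)[n:5]1[n:3][n:1][cH:7][c:4]1C(F)(F)F` is a five-membered ring of three nitrogen atoms and two carbon atoms. In it the substituted nitrogen is joined to the substituted carbon, so the tert-butyl group and the trifluoromethyl group sit on neighbouring ring atoms. Two new bonds are needed for this. N5-C4 forms between the two substituted ends. N1-C7 forms between the two unsubstituted ends. The triple bond C4-C7 of the alkyne is drawn in the product as a ring bond between two carbon atoms, and N3-N1 becomes a ring bond as well.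

The drawn structures leave several things open. How high is the barrier? Where on the path does the transition state lie? Do the two new bonds change in one stage or in several, and how far has each come at the saddle point?

Two conventions are needed to follow the path: unless something else is named, an energy here is an electronic energy at B3LYP-D3(BJ)/def2-SVP in the gas phase, and a barrier is counted from the complex of the two partners, and by bond order is meant the Wiberg bond order in the IAO basis, by charge the IAO charge.

The place to start is the reactant end, where the quantities to look at are the two distances between the azide ends and the alkyne carbons. The calculation finds that 2% into the stretch of the path in which the bonds change, the electronic energy at B3LYP-D3(BJ)/def2-SVP in the gas phase stands at 9.7 kcal/mol above the complex of the two partners; N5-C4 is 2.47 Å long (bond order 0.08), N1-C7 is 2.50 Å long (0.08).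

The next thing to look for is the top of the profile. On its position, the transition state lies at 33% of the stretch of the path in which the bonds change. The geometry there is the natural place to read the two contacts again: 33% into the stretch of the path in which the bonds change, the electronic energy at B3LYP-D3(BJ)/def2-SVP in the gas phase stands at 16.6 kcal/mol above the complex of the two partners; N5-C4 is 2.22 Å long (bond order 0.27), N1-C7 is 2.09 Å long (0.34). The computed profile has a barrier of 16.6 kcal/mol in electronic energy above the complex of the two partners at B3LYP-D3(BJ)/def2-SVP in the gas phase. A single-point energy on the same geometry yields a barrier of 20.6 kcal/mol in electronic energy above the complex of the two partners at ωB97M-V/def2-TZVP//B3LYP-D3(BJ)/def2-SVP in the gas phase.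

How does this saddle point rank by the progress of its bonds? In the computed bond orders, judged by how far the bond changes have come, the transition state is early. On the question of the two new bonds against each other, at the transition state, N1-C7 and N5-C4 are about equally far along.

Beyond the saddle point the question is where each bond passes the midpoint of its change. For the bond between the substituted ends, N5-C4 reaches half of its change at 59% of the stretch of the path in which the bonds change. For the other one, N1-C7 reaches half of its change at 53% of that stretch. As to the number of stages, along the path the bonds change in one stage.

What remains is the product end, where the ring is closed and the two contacts are to be read as ring bonds. In the optimised path, 97% into the stretch of the path in which the bonds change, the electronic energy at B3LYP-D3(BJ)/def2-SVP in the gas phase stands at 48.2 kcal/mol below the complex of the two partners; N5-C4 is 1.51 Å long (bond order 1.14), N1-C7 is 1.38 Å long (1.31).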